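Start with the drawings. `CC[CH:3]=[C:6]=O` carries an ethyl group on its end carbon C3, and its central carbon is C6. The partner is either `O=[C:1]=[CH:4]Br`, the bromo member, or `CC(C)(C)[CH:4]=[C:1]=O`, the tert-butyl member, with the group on the end carbon C4 and the central carbon labelled C1. The ring that comes out has four carbons: `CC[C@H:3]1[C:6](=O)[C@H:4](Br)[C:1]1=O` in one member and `CC[C@H:3]1[C:6](=O)[C@H:4](C(C)(C)C)[C:1]1=O` in the other. Both products keep two carbonyl groups, on C6 and C1, with the ethyl group on C3 and the varied group on C4. C3-C1 and C6-C4 are the new bonds. C3-C6 and C4-C1 each drop to a single bond. The one change sits directly on a reacting atom: C4 is one end of the new bond C6-C4, and its neighbour C1 is one end of C3-C1.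

The forecaster reasoned that bromine would pull electron density from the ketene and make C1 a stronger electrophile. The tert-butyl group was expected to release electrons and make C1 a poorer electrophile. The forecaster also argued that the tert-butyl group would get in the way as C4 closes onto C6. Bromine should hinder that closure less. The forecaster concluded that the bromo member would have the lower barrier, and it guessed a size for the gap.

What follows is electronic energy at ωB97M-V/def2-TZVP on geometries from B3LYP-D3(BJ)/def2-SVP in the gas phase wherever nothing else is named, with each barrier counted from the separated molecules. On the direction of the effect, the blind forecast that the bromo member would have the lower barrier holds: the barrier in electronic energy above the separated molecules at ωB97M-V/def2-TZVP//B3LYP-D3(BJ)/def2-SVP in the gas phase for the bromo member, 12.0 kcal/mol, is lower than that for the tert-butyl member, 18.0 kcal/mol. What separates the two members in the calculation is plain: the barrier in electronic energy above the separated molecules at ωB97M-V/def2-TZVP//B3LYP-D3(BJ)/def2-SVP in the gas phase of the bromo member lies 6.0 kcal/mol below that of the tert-butyl member. As to the size of that gap, the blind forecast of 4.0 kcal/mol for the gap by which the bromo member would lie below the other, both barriers taken in electronic energy above the separated molecules at ωB97M-V/def2-TZVP//B3LYP-D3(BJ)/def2-SVP in the gas phase, came out 2.0 kcal/mol too small, which counts as a hit.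

Now the transition states, taken bond by bond. Bond orders are Wiberg bond orders in the IAO basis, at B3LYP-D3(BJ)/def2-SVP. The varied group stands on C4. The bond to ask about is C6-C4, and then its partner C3-C1. At the transition state of the bromo member, C6-C4 is less advanced than C3-C1. In the other member's structure, at the transition state of the tert-butyl member, C3-C1 is further along than C6-C4. Put into shares of bond order, the two members are about the same in the mean share of their change in bond order that the two forming bonds have made, the share of its change in bond order that C3-C1 has made, the share of its change in bond order that C6-C4 has made and the synchronicity, all at the transition state. And where along the path does each saddle point stand? The transition state is central in both members.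

Where does the step end? For the two cyclobutane rings, the reaction energy in electronic energy between the separate, relaxed molecules of the two sides at ωB97M-V/def2-TZVP//B3LYP-D3(BJ)/def2-SVP in the gas phase for the tert-butyl member, -30.7 kcal/mol, and that for the bromo member, -31.1 kcal/mol, are about the same. Read from the geometry calculation itself, the barrier in electronic energy above the separated molecules at B3LYP-D3(BJ)/def2-SVP in the gas phase for the tert-butyl member, 14.0 kcal/mol, is higher than that for the bromo member, 8.3 kcal/mol.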